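The diene `C/[CH:2]=[CH:6]/[CH:3]=[CH:9]/Cl` carries a methyl group on C2 and a chlorine atom on C9, and these two carbons are its ends. The aldehyde `Fc1c(F)c(F)c(C[CH:4]=[O:5])c(F)c1F` has its carbonyl group at C4 and O5, and C4 bears a methylene group that links it to a pentafluorophenyl ring. Each end of the diene must bond to one atom of the carbonyl group, and the product ring then holds six atoms: C2, C6, C3, C9, C4 and O5.

Two connections are open. One is drawn for path 4 as `C/[CH:2]=[CH:6]/[CH:3]=[CH:9]/Cl.Fc1c(F)c(F)c(C[CH:4]=[O:5])c(F)c1F>>C[C@@H:2]1[CH:6]=[CH:3][C@H:9](Cl)[C@@H:4](Cc2c(F)c(F)c(F)c(F)c2F)[O:5]1`. Here C9-C4 and C2-O5 form: O5 comes to sit on the carbon with the methyl group, and C4 on the carbon with the chlorine. Path 3 makes the same two bonds. In the other connection, taken by path 1 and path 2, C2-C4 and C9-O5 form, and C9 then bears both chlorine and O5. On each path C3-C6 rises to a double bond, while C2-C6, C3-C9 and C4-O5 each drop to a single bond.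

Paths that share their new bonds still go by different names. Path 4 is exo and path 3 endo, with products `C[C@@H:2]1[CH:6]=[CH:3][C@H:9](Cl)[C@@H:4](Cc2c(F)c(F)c(F)c(F)c2F)[O:5]1` and `C[C@@H:2]1[CH:6]=[CH:3][C@H:9](Cl)[C@H:4](Cc2c(F)c(F)c(F)c(F)c2F)[O:5]1`, which differ in configuration at C4. Path 1 is endo and path 2 exo, with products `C[C@@H:2]1[CH:6]=[CH:3][C@H:9](Cl)[O:5][C@@H:4]1Cc1c(F)c(F)c(F)c(F)c1F` and `C[C@H:2]1[CH:6]=[CH:3][C@@H:9](Cl)[O:5][C@@H:4]1Cc1c(F)c(F)c(F)c(F)c1F`, which differ at C2 and C9. At each transition state the reacting atoms form a ring of six atoms. How far have the new bonds come at these four structures, how even is their progress, and how high does each barrier stand from the common starting point?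

For the changes in bonding, the bond orders are of Wiberg's kind, in the IAO basis and the charges are IAO charges, at B3LYP-D3(BJ)/def2-SVP. For the barriers, the setting, unless another is named: electronic energy, ωB97M-V/def2-TZVP//B3LYP-D3(BJ)/def2-SVP, the gas phase, with a barrier measured from the separated molecules.

Take path 4. The two forming bonds have made 41% of their change in bond order on average at the transition state of path 4, and the optimised structure has a synchronicity of 0.92 at the transition state of path 4. The calculation finds a barrier on path 4 of 23.5 kcal/mol in electronic energy above the separated molecules at ωB97M-V/def2-TZVP//B3LYP-D3(BJ)/def2-SVP in the gas phase.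

Now the endo path of the other connection. The two forming bonds have made 42% of their change in bond order on average at the transition state of path 1, and this structure shows a synchronicity of 0.75 at the transition state of path 1. Computed for it is a barrier on path 1 of 22.5 kcal/mol in electronic energy above the separated molecules at ωB97M-V/def2-TZVP//B3LYP-D3(BJ)/def2-SVP in the gas phase.

The endo partner of the opening case comes next. The two forming bonds have made 43% of their change in bond order on average at the transition state of path 3, alongside a synchronicity of 0.87 at the transition state of path 3. Its computed profile has a barrier on path 3 of 20.7 kcal/mol in electronic energy above the separated molecules at ωB97M-V/def2-TZVP//B3LYP-D3(BJ)/def2-SVP in the gas phase.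

The exo path with C2-C4 and C9-O5 remains. The two forming bonds have made 42% of their change in bond order on average at the transition state of path 2, and the optimised geometry has a synchronicity of 0.81 at the transition state of path 2. The calculation arrives at a barrier on path 2 of 25.0 kcal/mol in electronic energy above the separated molecules at ωB97M-V/def2-TZVP//B3LYP-D3(BJ)/def2-SVP in the gas phase.

Set side by side, path 3 is favoured over path 1, of the paths computed. In numbers, from path 3 to path 1 the barrier in electronic energy above the separated molecules at ωB97M-V/def2-TZVP//B3LYP-D3(BJ)/def2-SVP in the gas phase goes up by 1.8 kcal/mol, from 20.7 kcal/mol to 22.5 kcal/mol. Across the four paths, the calculation spans a range of 4.3 kcal/mol between the lowest and the highest value of the barrier in electronic energy above the separated molecules at ωB97M-V/def2-TZVP//B3LYP-D3(BJ)/def2-SVP in the gas phase in the series.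

What of the pairs that share their new bonds? For the pair with C9-C4, the barrier in electronic energy above the separated molecules at ωB97M-V/def2-TZVP//B3LYP-D3(BJ)/def2-SVP in the gas phase on path 4, 23.5 kcal/mol, is higher than that on path 3, 20.7 kcal/mol. For the pair with C2-C4, the barrier in electronic energy above the separated molecules at ωB97M-V/def2-TZVP//B3LYP-D3(BJ)/def2-SVP in the gas phase on path 2, 25.0 kcal/mol, is higher than that on path 1, 22.5 kcal/mol.

Where do the transition states stand along their paths? The transition state is central in all four paths. And which new bond has come further on path 1? At the transition state of path 1, C9-O5 is less advanced than C2-C4.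

The two connections can also be compared atom by atom. The chlorine-bearing carbon has a charge of -0.17 e on C9 at the transition state of path 3, beside a charge of -0.02 e on C9 at the transition state of path 1. The methyl-bearing carbon has a charge of 0.04 e on C2 at the transition state of path 3, beside a charge of -0.13 e on C2 at the transition state of path 1.

And the reaction energies of the four products? In rising order of the reaction energy in electronic energy between the separate, relaxed molecules of the two sides at ωB97M-V/def2-TZVP//B3LYP-D3(BJ)/def2-SVP in the gas phase: path 2, -32.1 kcal/mol; path 3, -30.3 kcal/mol, and path 4, -30.2 kcal/mol, about the same; path 1, -27.6 kcal/mol.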